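The forecaster thought of the lactone bridge before anything else. Here is the step as drawn: `CO[C:1]1=[CH:11][C@H:3]2[C:6](=O)[O:7][C@@H:5]1[C:8](C)=[C:9]2Br>>CO[c:1]1[cH:11][cH:3][c:9](Br)[c:8](C)[cH:5]1.O=[C:6]=[O:7]`. As drawn, from left to right, this step is a retro-Diels-Alder loss of carbon dioxide from the bicyclic adduct of a 2-pyrone and an alkyne.

The bridge runs from C3 through the carbonyl carbon C6 and the oxygen O7 to C5. Break C3-C6 and C5-O7 and that bridge leaves as carbon dioxide. The six carbons C1, C11, C3, C9, C8 and C5 stay behind as the new arene ring, with the methoxy group on C1, the methyl group on C8 and the bromine on C9.

The forecaster reasoned that a step ending in such a ring and free carbon dioxide would be strongly exothermic. The forecaster concluded that the transition state should therefore be early. Both breaking bonds should then be stretched only moderately. The forecaster judged that C5-O7 would be the weaker bond and that it would stretch further than C3-C6. The forecaster argued, mistakenly, that C1 and its methoxy group would spread out a positive charge building at C5; C1 is the middle carbon of an allyl unit, and resonance would carry such a charge to C11 and C9 instead. It reasoned that O7 would comfortably carry negative charge as the carbon dioxide took shape. C3-C6 should still keep substantial bonding at the transition state. The forecaster reasoned that lactone losses of this sort would need moderate heating, and it thought the supposed methoxy help would trim the barrier a little.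

Now to the calculation. The computed saddle point has a single imaginary frequency of 573i cm-1, and the path runs in one stage.

Take the carbon-carbon bond first. On the computed path it goes from C3-C6 at 1.55 Å at the reactant end of the path to C3-C6 at 1.73 Å at the transition state. The forecast of 2.05 Å for C3-C6 was 0.32 Å too long.

The carbon-oxygen bond is the other one to check. Here the optimised structures run from C5-O7 at 1.46 Å at the reactant end of the path to C5-O7 at 1.96 Å at the transition state. The forecast of 2.20 Å for C5-O7 was 0.24 Å too long. Both bonds move in the mode that crosses the saddle point: of the stretching of the two breaking bonds in the imaginary mode, C5-O7 makes up 55%.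

Now the bonding. The bond orders are of Wiberg's kind, in the IAO basis and the charges are IAO charges, at B3LYP-D3(BJ)/def2-SVP. The drawn single bonds at C3 show C3-C11 with a bond order of 1.07 at the transition state and C3-C9 with a bond order of 1.10. Those at C5 show C1-C5 with a bond order of 1.12 and C5-C8 with a bond order of 1.18. The drawn double bonds of the ring show C11-C1 with a bond order of 1.61 and C9-C8 with a bond order of 1.60. The departing carbon dioxide unit has O7-C6 with a bond order of 1.40.

On the two bonds that break, the bond order of C3-C6 at the transition state, 0.66, is larger than that of C5-O7, 0.43. C3-C6 has covered 27% of the way to its product bond order at the transition state, and C5-O7 has covered 52% of the way to its product bond order. C5-O7 is further along than C3-C6 at the transition state, and along the path C5-O7 changes before C3-C6. The two breaking bonds have made 40% of their change in bond order on average at the transition state. The blind forecast that the transition state would be early holds: the saddle point is early.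

The energy comes last. Unless something else is named, an energy here is an enthalpy at ωB97M-V/def2-TZVP on geometries from B3LYP-D3(BJ)/def2-SVP in the gas phase, and a barrier is counted from the minimum at the reactant end of the path. For the step as a whole the calculation gives a -45.3 kcal/mol reaction energy in enthalpy between the minima at the two ends of the path at ωB97M-V/def2-TZVP//B3LYP-D3(BJ)/def2-SVP in the gas phase. On the way there the step faces a barrier in enthalpy above the minimum at the reactant end of the path at ωB97M-V/def2-TZVP//B3LYP-D3(BJ)/def2-SVP in the gas phase that comes to 21.2 kcal/mol. The blind forecast of 27.0 kcal/mol for the barrier in enthalpy above the minimum at the reactant end of the path at ωB97M-V/def2-TZVP//B3LYP-D3(BJ)/def2-SVP in the gas phase was 5.8 kcal/mol too high.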